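A ring of six reacting atoms at the saddle point holds every bond change of the step `C[C:6](N)=[O:5].[H]/N=[C:8](/C)[CH:9](C)[CH3:7]>>C[CH:9]=[CH2:7].[H]/N=[C:8](/C)[C:6](C)(N)[OH:5]`. Sorted by what happens to the bonds, this step stands with steps that start from two molecules, from a public data set, recomputed at one level, in which likewise a carbon-carbon bond forms, a hydrogen-oxygen bond forms, a carbon-carbon bond breaks, a carbon-hydrogen bond breaks, a carbon-carbon single bond becomes a double bond and a carbon-oxygen double bond becomes a single bond. For the class it counts which bonds change and which of them share an atom, nothing else in the molecules; no member has more than 10 non-hydrogen atoms.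

One molecule, `C[C:6](N)=[O:5]`, is acetamide, a primary amide: its carbonyl carbon C6 carries a methyl group, an amino group and the doubly bonded oxygen O5. The other, `[H]/N=[C:8](/C)[CH:9](C)[CH3:7]`, is an imine whose nitrogen bears one hydrogen. Its imine carbon C8 carries that nitrogen, a methyl group and C9. C9 bears one hydrogen and two methyl groups; C7 is the carbon of one of these methyl groups, and H7 is one of the three hydrogens on C7. At the saddle point the ring runs through C6, O5, H7, C7, C9 and C8. On the side of the imine, C9-C8 breaks and C7-H7 breaks, and C9-C7 rises to a double bond. On the side of the amide, C6-O5 drops to a single bond. The new bond C8-C6 joins the imine carbon to the amide carbon, and the new bond H7-O5 makes O5 a hydroxy oxygen. The new alkene, `[CH2:7]=[CH:9]C`, is propene, with a methyl group on C9 and two hydrogens on C7. In the new imine, `[H]/N=[C:8](/C)[C:6](C)(N)[OH:5]`, C6 has four single bonds: to C8, to a methyl group, to an amino group and to the hydroxy group.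

The two barriers told here count from the separated molecules; in this class two molecules meet at the saddle point; all at B3LYP-D3(BJ)/def2-SVP in the gas phase, the geometries and harmonic frequencies too. At absolute zero the vibrations still hold energy, the zero-point energy; its change up to the saddle point corrects the electronic barrier. -2.8 kcal/mol: that is the correction of this step, whose barrier is 84.5 kcal/mol in electronic energy and 81.7 kcal/mol with zero-point energy. -2.1 kcal/mol is the median correction over 48 of the class's steps, and -3.6 kcal/mol to -0.9 kcal/mol holds four in five of them; the step told here lies inside that range. The rule to carry over: electronic barrier less 2.1 kcal/mol gives the barrier with zero-point energy, within 1.5 kcal/mol for at least four in five counted steps. Here: 82.4 kcal/mol with the median correction, 81.7 kcal/mol by the calculation: 0.7 kcal/mol apart, inside the margin. With the geometries unchanged, a better level, ωB97M-V/def2-TZVP, gives this step an electronic barrier of 96.1 kcal/mol.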